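The forecaster thought first of the alkene in the step `c1ccc([C:4]#[N+:6][S-:9])cc1.C[C:3](c1ccco1)=[CH2:8]>>C[C@:3]1(c2ccco2)[C:4](c2ccccc2)=[N:6][S:9][CH2:8]1`. The furyl ring and the methyl group were expected to donate into its double bond, which would make the alkene the donor and the dipole the acceptor.

What exactly is drawn? The step drawn here, read from left to right, is a 1,3-dipolar cycloaddition of a nitrile sulfide to an alkene. Partner A is `[S-:9][N+:6]#[C:4]c1ccccc1`, which bears C4, N6 and S9, and partner B is `[CH2:8]=[C:3](C)c1ccco1`, which bears C3 and C8. Two bonds form, C4-C3 and S9-C8. C3 carries the methyl group and the furyl ring, C4 carries the phenyl ring, and C8 is a methylene end. The product drawn holds a five-membered ring with one nitrogen and one sulfur in it.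

What lengths would the forecaster look for at the saddle point? The forecaster reasoned that partial bonding of sulfur to C8 would leave positive character on C3, and that the furyl ring and the methyl group would stabilise it. The forecaster expected C4-C3 to stay quite stretched, with S9-C8 the shorter contact of the two.

Where on the path should the saddle point fall? The forecaster reasoned that a reactive, short-lived dipole and a strongly exergonic addition should place it early.

How high should the climb be? Loss of conjugation between the furyl ring and the alkene was expected to add to the barrier, while the match of donor and acceptor should hold it in check.

What does the calculation find at the saddle point itself? The path runs in one stage, and its saddle point has a single imaginary frequency of 387i cm-1. For the carbon-carbon contact, the optimised structure has a C4-C3 distance of 2.32 Å at the transition state; the forecast of 2.60 Å for C4-C3 came out 0.28 Å too long. The contact of sulfur with the methylene end shows an S9-C8 distance of 2.49 Å; the forecast of 2.35 Å for S9-C8 came out 0.14 Å too short, which counts as a hit. The forecast that S9-C8 would be the shorter contact of the two does not hold. The finished ring comes to a C4-C3 distance of 1.56 Å at the product end of the path and an S9-C8 distance of 1.84 Å. The bond orders are of Wiberg's kind, in the IAO basis and the charges are IAO charges, at B3LYP-D3(BJ)/def2-SVP.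

How far have the bonds come there? The two forming bonds carry a bond order of 0.26 for C4-C3 at the transition state and a bond order of 0.39 for S9-C8. Inside the two partners, the bonds that remain carry a bond order of 2.14 for C4-N6 and a bond order of 1.48 for C3-C8. C4-C3 has covered 28% of the way to its product bond order, and S9-C8 has covered 40% of the way to its product bond order. The two forming bonds have made 34% of their change in bond order on average. The same structure has a synchronicity of 0.82 at the transition state. C4-C3 makes up 71% of the stretching of the two forming bonds in the imaginary mode, and S9-C8 makes up 29% of the stretching of the two forming bonds in the imaginary mode. The blind forecast that the transition state would be early holds: the saddle point is early.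

Which way does charge pass between the partners? Among the frontier orbitals, the gap from the HOMO of partner A to the LUMO of partner B at B3LYP-D3(BJ)/def2-SVP, 4.9 eV, is larger than the gap from the HOMO of partner B to the LUMO of partner A at B3LYP-D3(BJ)/def2-SVP, 3.9 eV. Partner A has given up 0.06 e of charge at the transition state, and partner B has taken up 0.06 e of charge at the transition state. The forecast that the alkene would be the donor does not hold for these charges, though the orbital gaps agree with it.

What does the step cost, and what does it return? The level is ωB97M-V/def2-TZVP//B3LYP-D3(BJ)/def2-SVP in the gas phase, the energies are given in free energy (harmonic, 1 atm) and a barrier is counted from the complex of the two partners, unless something else is named. Reshaping the partners has its price: the electronic distortion energy of partner A at B3LYP-D3(BJ)/def2-SVP in the gas phase, 18.8 kcal/mol, is larger than that of partner B, 9.8 kcal/mol. The 18.8 kcal/mol of electronic energy to distort partner A, the 9.8 kcal/mol of electronic energy to distort partner B and the electronic interaction energy of -22.1 kcal/mol between them add up to the barrier of 6.5 kcal/mol in electronic energy above the separated molecules at B3LYP-D3(BJ)/def2-SVP in the gas phase. The step as a whole comes to a -32.1 kcal/mol reaction energy at ωB97M-V/def2-TZVP//B3LYP-D3(BJ)/def2-SVP in the gas phase, in free energy (harmonic, 1 atm), between the minima at the two ends of the path.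

And the climb that the step must make? The computed height is a 20.3 kcal/mol barrier at ωB97M-V/def2-TZVP//B3LYP-D3(BJ)/def2-SVP in the gas phase, in free energy (harmonic, 1 atm), above the complex of the two partners; the blind forecast of 20.0 kcal/mol for the barrier in free energy (harmonic, 1 atm) above the complex of the two partners at ωB97M-V/def2-TZVP//B3LYP-D3(BJ)/def2-SVP in the gas phase came out 0.3 kcal/mol too low, which counts as a hit.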